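Start with what is drawn. The first molecule, `C[C:6]#[N+:5][O-:9]`, is a chain of three reacting atoms: the carbon C6, which carries a methyl group, then N5 with a formal positive charge, then O9 with a formal negative charge. The second molecule, `O=C/[CH:3]=[CH:2]/C(F)(F)F`, is an alkene with one hydrogen on each of its two carbons. C3 bears the aldehyde group and C2 bears the trifluoromethyl group, and the two groups lie on opposite sides of the double bond as drawn.

The product `C[C:6]1=[N:5][O:9][C@H:2](C(F)(F)F)[C@H:3]1C=O` tells which end meets which. C6-C3 forms and O9-C2 forms, so the methyl-bearing carbon ends up next to the aldehyde-bearing carbon, and the oxygen ends up on the carbon with the trifluoromethyl group. C6-N5 drops to a double bond, and C3-C2 drops to a single bond. The formal charges on N5 and O9 are gone in the product. At the saddle point the reacting atoms C6, N5, O9, C2 and C3 form a ring of five atoms, and the aldehyde's carbonyl group is s-trans to the reacting C3-C2 double bond.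

The geometries of the saddle point and of the minima on both sides were optimised at B3LYP-D3(BJ)/def2-SVP in the gas phase. Every other level named below is a single point on those geometries. For somebody who wants to quote a barrier for this step, the open questions are plain. How high is the barrier at the level of the geometries? What do the other levels give for the same saddle point? How many kcal/mol lie between them?

A convention is needed before any value: unless something else is named, an energy here is an electronic energy at B3LYP-D3(BJ)/def2-SVP in the gas phase, and a barrier is counted from the separated molecules.

The level of the geometries yields a barrier of 3.6 kcal/mol in electronic energy above the separated molecules at B3LYP-D3(BJ)/def2-SVP in the gas phase. Staying with the same family of levels, the next result is a barrier of 11.0 kcal/mol in electronic energy above the separated molecules at B3LYP/def2-SVP//B3LYP-D3(BJ)/def2-SVP in the gas phase. With the other basis set, on the same geometries, comes a barrier of 9.6 kcal/mol in electronic energy above the separated molecules at B3LYP/6-31G(d)//B3LYP-D3(BJ)/def2-SVP in the gas phase. Next in the list stands a barrier of 8.0 kcal/mol in electronic energy above the separated molecules at M06-2X/6-311+G(d,p)//B3LYP-D3(BJ)/def2-SVP in the gas phase. Closing the set of barriers is a barrier of 3.2 kcal/mol in electronic energy above the separated molecules at PBE0-D3(BJ)/def2-SVP//B3LYP-D3(BJ)/def2-SVP in the gas phase.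

The reaction energy is a separate matter, and for the level of the geometries the calculation finds a reaction energy in electronic energy between the separate, relaxed molecules of the two sides at B3LYP-D3(BJ)/def2-SVP in the gas phase that comes to -40.4 kcal/mol.

Now the shifts against the level of the geometries, in the same order. On the dispersion term, at B3LYP-D3(BJ)/def2-SVP, in electronic energy, the D3(BJ) dispersion term lowers the barrier, counted from the separated molecules, by 7.3 kcal/mol. Going from B3LYP-D3(BJ)/def2-SVP to B3LYP/6-31G(d)//B3LYP-D3(BJ)/def2-SVP, in electronic energy in the gas phase, raises the barrier, counted from the separated molecules, by 6.0 kcal/mol. Going from B3LYP-D3(BJ)/def2-SVP to M06-2X/6-311+G(d,p)//B3LYP-D3(BJ)/def2-SVP, in electronic energy in the gas phase, raises the barrier, counted from the separated molecules, by 4.4 kcal/mol. Going from B3LYP-D3(BJ)/def2-SVP to PBE0-D3(BJ)/def2-SVP//B3LYP-D3(BJ)/def2-SVP, in electronic energy in the gas phase, moves the barrier, counted from the separated molecules, by 0.5 kcal/mol, which counts as about the same.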